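In `CC(=O)[CH:7]=[N+:5]=[N-:3].FC(F)(F)[C:9]#[N:1]>>CC(=O)[C@H:7]1[N:5]=[N:3][N:1]=[C:9]1C(F)(F)F` the bonds to be made are C7-C9 and N3-N1, and the bonds to be reduced in order, short of breaking, are C7-N5 and C9-N1. As drawn, from left to right, this step is a 1,3-dipolar cycloaddition of a diazo compound to a nitrile. The diazo compound is `CC(=O)[CH:7]=[N+:5]=[N-:3]`, a chain of three reacting atoms: C7, N5 and N3. C7 carries one hydrogen and an acetyl group, whose carbonyl carbon is bonded directly to C7, and it is double-bonded to N5. N5 stands between C7 and N3, bears the formal positive charge and is double-bonded to N3, which bears the formal negative charge. The nitrile is `[N:1]#[C:9]C(F)(F)F`, and its two reacting atoms are C9 and N1, joined by a triple bond. C9 carries a trifluoromethyl group, with three fluorine atoms on one carbon; N1 is the end of the molecule and carries no substituent. C7, one end of the three-atom chain, bonds to C9, and N3, the other end of the chain, bonds to N1. C7-N5 drops to a single bond, C9-N1 drops to a double bond, and N5-N3 is drawn as a double bond on both sides of the arrow. The product `CC(=O)[C@H:7]1[N:5]=[N:3][N:1]=[C:9]1C(F)(F)F` holds a new five-membered ring running C7, N5, N3, N1, C9, and its drawn structure carries formal charges on neither N5 nor N3. C7 now bears the hydrogen, the acetyl group, N5 and C9, and is drawn with a defined configuration; C9 bears the trifluoromethyl group, C7 and N1. B3LYP-D3(BJ)/def2-SVP, gas phase, for energies, geometries and harmonic frequencies alike; in this class two molecules meet at the saddle point, and both barriers count from the separated molecules. Vibrations keep half a quantum each even at absolute zero: the zero-point energy; its change on the way to the saddle point goes into the barrier. The barrier goes from 13.6 kcal/mol in electronic energy to 14.6 kcal/mol with zero-point energy: by +1.0 kcal/mol. 47 reactions of the class are counted: their median correction is +1.4 kcal/mol, and four of five run from +0.9 kcal/mol to +1.8 kcal/mol. A margin of 0.5 kcal/mol around the electronic barrier plus 1.4 kcal/mol took in at least four in five of these reactions: keep it for a further reaction. For this reaction the sum is 15.0 kcal/mol, the computed barrier 14.6 kcal/mol: a gap of 0.4 kcal/mol, inside the margin.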